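The bonds to be made and broken stand between the labelled atoms of this reaction: `C=C/[CH:3]=[N+:8](\C)[CH2-:5].CS[C:2]#[CH:6]>>C=C[C@H:3]1[N:8](C)[CH2:5][C:2](SC)=[CH:6]1`. As drawn, from left to right, this step is a 1,3-dipolar cycloaddition of an azomethine ylide to an alkyne. C3-C6 and C5-C2 are the two new bonds, both between carbons, and no bond breaks. C3-N8 drops to a single bond. C6-C2 is a triple bond on the left and a double bond on the right. Two molecules stand on the left. The azomethine ylide `C=C/[CH:3]=[N+:8](/[CH2-:5])C` is a chain of C3, N8 and C5, with a formal positive charge on N8 and a formal negative charge on C5. C3 carries a vinyl group and one hydrogen, N8 a methyl group, and C5 two hydrogens, a methylene end. The alkyne `[CH:6]#[C:2]SC` is terminal: C6 carries one hydrogen and C2 a methylthio group, joined through sulfur. One neutral molecule stands on the right, `C=C[C@@H:3]1[CH:6]=[C:2](SC)[CH2:5][N:8]1C`, with a five-membered ring of C3, N8, C5, C2 and C6. In it N8 is an amine nitrogen with no formal charge, bonded to C3, C5 and its methyl group. C3 is a stereocentre, with the vinyl group, one hydrogen, N8 and C6 around it. C2 bears the sulfur and is bonded to C5 and C6. The energies are electronic, in the gas phase; each reaction energy is taken between the separate, relaxed molecules of the two sides; both levels are run on one set of geometries, from B3LYP-D3(BJ)/def2-SVP. This step's reaction energy is -79.4 kcal/mol at M06-2X/def2-TZVP and -85.9 kcal/mol at ωB97M-V/def2-TZVP: a shift of -6.5 kcal/mol. For this class (482 counted steps), shifts run from -6.7 kcal/mol to -4.3 kcal/mol in eight cases of ten, with a median of -5.5 kcal/mol; among those counted, this step lies inside that span. Given a further step of the class, the class's rule gives its reaction energy at ωB97M-V/def2-TZVP as the one at M06-2X/def2-TZVP less 5.5 kcal/mol, usually to within 1.2 kcal/mol, that span's farthest reach from its median; the margin is on the shift between the two levels alone, not on how accurate either level is. This step by the rule: -79.4 kcal/mol less 5.5 kcal/mol comes to -84.9 kcal/mol, against -85.9 kcal/mol at ωB97M-V/def2-TZVP, a gap of 1.0 kcal/mol, inside the margin.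

How often such an estimate holds was counted on some computed cases of the class; for further cases it may hold less often.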